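Read the drawing first: `c1ccc(Cc2cnc[c:4]([N:7]=[N+:8]=[N-:5])[n:1]2)cc1>>c1ccc(Cc2cnc[c:4]3[n:7][n:8][n:5][n:1]23)cc1`. The starting molecule has a six-membered ring with two nitrogens and a benzyl group on one of its carbons. The azide group sits on C4, its chain running N7, N8, N5. N1 is a ring nitrogen and a direct neighbour of C4. The ring carbon with the benzyl group stands on the other side of N1. The second ring nitrogen lies across the ring from N1. The bond to make is N1-N5, between the ring nitrogen and the far end of the azide chain. The drawn product has a five-membered ring of four nitrogens and one carbon, fused to the six-membered ring. As drawn, from left to right, this step is an azide-tetrazole ring closure.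

What would one expect from these structures alone? The forecaster reasoned that the barrier would come from bending the azide chain toward N1 and, mistakenly, from pyramidalizing N5 during the approach; N5 has too few neighbours to be pyramidal, even once the ring has closed. It also reasoned that the ring would pay for the new roles of C4 and N1. The forecaster thought the lone pair on N1 would be less available in an electron-poor ring, and that this should raise the barrier somewhat. The forecaster reasoned that the reaction energy would be a near-balance between the new bond and what the azide chain and the ring would give up. It expected the electron-poor ring to tip that balance toward the product side, but that reason is mistaken, as making the ring poorer in electrons generally shifts the balance toward the open azide.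

Now for the height of the climb. Here the level is ωB97M-V/def2-TZVP//B3LYP-D3(BJ)/def2-SVP in the gas phase, energies are told in electronic energy and a barrier is measured from the reactant at its lowest located minimum, save where something else is named. For this closure the calculation gives a barrier of 20.3 kcal/mol at ωB97M-V/def2-TZVP//B3LYP-D3(BJ)/def2-SVP in the gas phase, in electronic energy, above the reactant at its lowest located minimum. As to the height of the saddle point, the blind forecast of 26.0 kcal/mol for the barrier in electronic energy above the reactant at its lowest located minimum at ωB97M-V/def2-TZVP//B3LYP-D3(BJ)/def2-SVP in the gas phase was 5.7 kcal/mol too high.

Next, the kinds of energy, one at a time. Zero-point energy is the vibrational energy a molecule keeps even in its lowest vibrational state. Adding it gives a barrier of 19.8 kcal/mol at ωB97M-V/def2-TZVP//B3LYP-D3(BJ)/def2-SVP in the gas phase, in electronic energy with zero-point energy, above the reactant at its lowest located minimum. Next in line is a barrier of 19.2 kcal/mol at ωB97M-V/def2-TZVP//B3LYP-D3(BJ)/def2-SVP in the gas phase, in enthalpy, above the reactant at its lowest located minimum. The plain harmonic treatment comes out as a barrier of 21.2 kcal/mol at ωB97M-V/def2-TZVP//B3LYP-D3(BJ)/def2-SVP in the gas phase, in free energy (harmonic, 1 atm), above the reactant at its lowest located minimum. Changing the standard state gives a barrier of 21.2 kcal/mol at ωB97M-V/def2-TZVP//B3LYP-D3(BJ)/def2-SVP in the gas phase, in free energy (harmonic, 1 M), above the reactant at its lowest located minimum. Treating the low modes separately gives a barrier of 20.7 kcal/mol at ωB97M-V/def2-TZVP//B3LYP-D3(BJ)/def2-SVP in the gas phase, in free energy (low modes after Grimme, 1 atm), above the reactant at its lowest located minimum. With the standard state changed once more, the entry is a barrier of 20.7 kcal/mol at ωB97M-V/def2-TZVP//B3LYP-D3(BJ)/def2-SVP in the gas phase, in free energy (low modes after Grimme, 1 M), above the reactant at its lowest located minimum.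

Where does the count start? The path has its own reactant end, and from there the calculation has a barrier of 20.3 kcal/mol at ωB97M-V/def2-TZVP//B3LYP-D3(BJ)/def2-SVP in the gas phase, in electronic energy, above the minimum at the reactant end of the path.

Last, where the step leads. The closure comes with a reaction energy of -4.3 kcal/mol at ωB97M-V/def2-TZVP//B3LYP-D3(BJ)/def2-SVP in the gas phase, in electronic energy, between the minima at the two ends of the path. The full count has a reaction energy of -4.3 kcal/mol at ωB97M-V/def2-TZVP//B3LYP-D3(BJ)/def2-SVP in the gas phase, in electronic energy, between the reactant and the product, each at its lowest located minimum. The geometry method has a reaction energy of 1.4 kcal/mol at B3LYP-D3(BJ)/def2-SVP in the gas phase, in electronic energy, between the minima at the two ends of the path. The blind forecast of -2.0 kcal/mol for the reaction energy in electronic energy between the reactant and the product, each at its lowest located minimum at ωB97M-V/def2-TZVP//B3LYP-D3(BJ)/def2-SVP in the gas phase was 2.3 kcal/mol too high.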